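On one set of optimised structures, what barrier and what reaction energy does each level give for the step `Cl[C:1](=[CH2:2])[CH:9]=[O:8].CC(C)O[CH:4]=[C:5](C)C>>CC(C)O[C@@H:4]1[O:8][CH:9]=[C:1](Cl)[CH2:2][C:5]1(C)C`?

The ring of atoms in which the bonds change runs through C1, C2, C5, C4, O8 and C9: at the saddle point these reacting atoms form a ring of six atoms. The shape of this transition state is endo, with isopropoxy as the reference group. The step drawn here, read from left to right, is a hetero-Diels-Alder reaction of a heterodiene with an alkene.

The drawn structures show what has to change. Chlorine stands on C1, the isopropoxy group on C4, and two methyl groups on C5. Two bonds form, C2-C5 and O8-C4. C1-C9 rises to a double bond, C2-C1 drops to a single bond, and C9-O8 and C5-C4 each drop to a single bond. The product holds a six-membered ring with oxygen in it.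

The saddle point and the minima on both sides were optimised at B3LYP-D3(BJ)/def2-SVP in the gas phase, and every other level is a single point on those geometries. How high is the barrier at the geometry's own level? What does each other level give on the same structures? How far does each of those barriers stand from the geometry's own?

Energies are given in electronic energy at B3LYP-D3(BJ)/def2-SVP in the gas phase and a barrier is counted from the separated molecules, unless something else is named. The calculation starts from a 6.4 kcal/mol barrier in electronic energy above the separated molecules at B3LYP-D3(BJ)/def2-SVP in the gas phase. The next single point brings a 17.2 kcal/mol barrier in electronic energy above the separated molecules at B3LYP/def2-SVP//B3LYP-D3(BJ)/def2-SVP in the gas phase. Its companion with another basis set brings a 17.3 kcal/mol barrier in electronic energy above the separated molecules at B3LYP/6-31G(d)//B3LYP-D3(BJ)/def2-SVP in the gas phase. A further name on the list comes out with a 4.5 kcal/mol barrier in electronic energy above the separated molecules at PBE0-D3(BJ)/def2-SVP//B3LYP-D3(BJ)/def2-SVP in the gas phase. The same saddle point then carries a 12.6 kcal/mol barrier in electronic energy above the separated molecules at M06-2X/def2-TZVP//B3LYP-D3(BJ)/def2-SVP in the gas phase. The list closes with a 13.4 kcal/mol barrier in electronic energy above the separated molecules at ωB97X-D/def2-TZVP//B3LYP-D3(BJ)/def2-SVP in the gas phase.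

Now the reaction energies, taken in the same order. For the two reactants and the ring product, the starting entry is a reaction energy that comes to -36.3 kcal/mol in electronic energy between the separate, relaxed molecules of the two sides at B3LYP-D3(BJ)/def2-SVP in the gas phase. The next single point yields a reaction energy that comes to -26.8 kcal/mol in electronic energy between the separate, relaxed molecules of the two sides at B3LYP/def2-SVP//B3LYP-D3(BJ)/def2-SVP in the gas phase. Its companion yields a reaction energy that comes to -26.5 kcal/mol in electronic energy between the separate, relaxed molecules of the two sides at B3LYP/6-31G(d)//B3LYP-D3(BJ)/def2-SVP in the gas phase. The following entry is a reaction energy that comes to -45.0 kcal/mol in electronic energy between the separate, relaxed molecules of the two sides at PBE0-D3(BJ)/def2-SVP//B3LYP-D3(BJ)/def2-SVP in the gas phase. After it stands a reaction energy that comes to -38.0 kcal/mol in electronic energy between the separate, relaxed molecules of the two sides at M06-2X/def2-TZVP//B3LYP-D3(BJ)/def2-SVP in the gas phase. The closing entry is a reaction energy that comes to -35.3 kcal/mol in electronic energy between the separate, relaxed molecules of the two sides at ωB97X-D/def2-TZVP//B3LYP-D3(BJ)/def2-SVP in the gas phase.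

That leaves the distance of each barrier from the geometry's own level. For the opening single point, from B3LYP-D3(BJ)/def2-SVP to B3LYP/def2-SVP//B3LYP-D3(BJ)/def2-SVP the barrier, counted from the separated molecules, rises by 10.8 kcal/mol; both barriers are in electronic energy in the gas phase. For its companion, from B3LYP-D3(BJ)/def2-SVP to B3LYP/6-31G(d)//B3LYP-D3(BJ)/def2-SVP the barrier, counted from the separated molecules, rises by 10.9 kcal/mol; both barriers are in electronic energy in the gas phase. The next entry on the list gives a shift of the other sign: from B3LYP-D3(BJ)/def2-SVP to PBE0-D3(BJ)/def2-SVP//B3LYP-D3(BJ)/def2-SVP the barrier, counted from the separated molecules, falls by 1.9 kcal/mol; both barriers are in electronic energy in the gas phase. Then, from B3LYP-D3(BJ)/def2-SVP to M06-2X/def2-TZVP//B3LYP-D3(BJ)/def2-SVP the barrier, counted from the separated molecules, rises by 6.2 kcal/mol; both barriers are in electronic energy in the gas phase. For the closing entry, from B3LYP-D3(BJ)/def2-SVP to ωB97X-D/def2-TZVP//B3LYP-D3(BJ)/def2-SVP the barrier, counted from the separated molecules, rises by 7.0 kcal/mol; both barriers are in electronic energy in the gas phase.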